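`COc1cccc(/[CH:1]=[S+:9]/[O-:8])c1.C[C:7]#[C:6]Br`

The ring to keep in view has five atoms, C1, S9, O8, C6 and C7, and the bonds change inside it: `COc1cccc(/[CH:1]=[S+:9]/[O-:8])c1.C[C:7]#[C:6]Br>>COc1cccc([C@H:1]2[S:9][O:8][C:6](Br)=[C:7]2C)c1`. The step drawn here, read from left to right, is a 1,3-dipolar cycloaddition of a sulfine (a thiocarbonyl oxide) to an alkyne.

Reading the drawing: on the left, C1 carries a hydrogen and the methoxy-substituted benzene ring and is double-bonded to S9. S9 carries O8, with a formal positive charge on S9 and a negative one on O8. The other partner is a short chain: a methyl group on C7, a triple bond from C7 to C6, and a bromine on C6. C1-C7 forms and O8-C6 forms, and those are the two new bonds. C1-S9 drops to a single bond. C7-C6 is triple on the left and double on the right, with the bromine still on C6 and the methyl group still on C7. The product is a ring of five members, with sulfur and oxygen side by side.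

What I want pinned down for this step: how high is the barrier, from which starting point is that height counted, and how far does the number move between levels on the same structures?

Convention for all of it: the level is ωB97M-V/def2-TZVP//B3LYP-D3(BJ)/def2-SVP in the gas phase and the energies are given in electronic energy, unless something else is named; a barrier is counted from the separated molecules. The calculation finds a barrier in electronic energy above the separated molecules at ωB97M-V/def2-TZVP//B3LYP-D3(BJ)/def2-SVP in the gas phase that comes to 20.8 kcal/mol.

Now the starting point. The two partners also form a complex, and that minimum is a zero of its own. The saddle point then stands at a barrier in electronic energy above the complex of the two partners at ωB97M-V/def2-TZVP//B3LYP-D3(BJ)/def2-SVP in the gas phase that comes to 27.1 kcal/mol. How far apart do the two zeros lie? Counted from the complex of the two partners the barrier in electronic energy at B3LYP-D3(BJ)/def2-SVP in the gas phase is 8.1 kcal/mol higher than counted from the separated molecules. Keep basis-set superposition in mind: with a double-zeta basis, partners that sit close use each other's basis functions, so the complex and the saddle point both come out a few kcal/mol too low relative to the separated molecules.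

Next question: the level. The structures stay fixed here, and only the method for the energy changes. With the saddle point and the minima on both sides kept as optimised at B3LYP-D3(BJ)/def2-SVP, the barrier in electronic energy above the separated molecules in the gas phase comes to 11.4 kcal/mol at B3LYP-D3(BJ)/def2-SVP, 14.9 kcal/mol at M06-2X/6-31G(d), 17.9 kcal/mol at PBE0-D3(BJ)/def2-TZVP, 16.5 kcal/mol at ωB97X-D/def2-SVP and 20.8 kcal/mol at ωB97M-V/def2-TZVP. To begin with, going from B3LYP-D3(BJ)/def2-SVP to M06-2X/6-31G(d)//B3LYP-D3(BJ)/def2-SVP, in electronic energy in the gas phase, raises the barrier, counted from the separated molecules, by 3.5 kcal/mol. Next, going from B3LYP-D3(BJ)/def2-SVP to PBE0-D3(BJ)/def2-TZVP//B3LYP-D3(BJ)/def2-SVP, in electronic energy in the gas phase, raises the barrier, counted from the separated molecules, by 6.5 kcal/mol. And going from B3LYP-D3(BJ)/def2-SVP to ωB97X-D/def2-SVP//B3LYP-D3(BJ)/def2-SVP, in electronic energy in the gas phase, raises the barrier, counted from the separated molecules, by 5.1 kcal/mol.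

Where does the step lead? The step shows a reaction energy in electronic energy between the minima at the two ends of the path at B3LYP-D3(BJ)/def2-SVP in the gas phase that comes to -55.7 kcal/mol. The same path shows a reaction energy in electronic energy between the minima at the two ends of the path at ωB97M-V/def2-TZVP//B3LYP-D3(BJ)/def2-SVP in the gas phase that comes to -49.0 kcal/mol.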